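A forecaster working from the drawing alone has the two structures, the bonds that change, the level of theory, the medium and the question asked. What it lacks is every number of the calculation: energies, lengths, bond orders and charges. The reaction as drawn is `c1cncc(/[N:3]=[CH:7]/[C:1]2=[C:9]([CH3:6])CCC2)c1>>c1cncc([NH:3]/[CH:7]=[C:1]2/CCC[C:9]2=[CH2:6])c1`. The step drawn here, read from left to right, is a [1,5] sigmatropic shift of hydrogen from a methyl group, cis to the imine carbon and facing the lone pair of nitrogen, to the nitrogen of a 1-azadiene, giving a dienamine.

The drawing places a methyl carbon, C6, on C9. C9 is double-bonded to the ring carbon C1, and C1 carries the imine carbon C7. C7 is double-bonded to N3, and N3 bears the pyridine ring. Both structures hold a five-membered carbon ring and a pyridine ring. H6 leaves C6 and arrives on N3, so H6-C6 breaks and H6-N3 forms. In the product C6-C9 and C1-C7 are drawn as double bonds, while C9-C1 and C7-N3 are drawn as single bonds.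

The forecaster reasoned that the pyridyl group should make N3 a reasonable acceptor for the hydrogen. It reasoned that the same group should also support the forming enamine by conjugation. The forecaster mistakenly thought that the carbon-hydrogen bond of the methyl group would be strong and not especially activated, when in fact it is allylic and so is weakened and activated. The forecaster assumed that the hydrogen would have to come partly away from carbon in a cyclic transition state, and that this would cost energy. The nitrogen acceptor and the aryl group should lower that cost somewhat. The forecaster concluded that these opposing effects would settle on one figure for the barrier. The forecaster pictured the hydrogen about equally shared between C6 and N3 at the transition state. H6-C6 would be slightly longer than H6-N3 in that nearly symmetric arrangement. Such a transition state should be central.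

The energies of the optimised structures come next. The setting, unless another is named: enthalpy, PBE0-D3(BJ)/def2-TZVP//B3LYP-D3(BJ)/def2-SVP, the gas phase, with a barrier measured from the reactant at its lowest located minimum. The saddle point on this path carries a single imaginary frequency of 1817i cm-1. The climb to it comes out as a barrier of 26.1 kcal/mol at PBE0-D3(BJ)/def2-TZVP//B3LYP-D3(BJ)/def2-SVP in the gas phase, in enthalpy, above the reactant at its lowest located minimum. The blind forecast of 33.0 kcal/mol for the barrier in enthalpy above the reactant at its lowest located minimum at PBE0-D3(BJ)/def2-TZVP//B3LYP-D3(BJ)/def2-SVP in the gas phase was 6.9 kcal/mol too high. For the whole step the calculation gives a 7.0 kcal/mol reaction energy at PBE0-D3(BJ)/def2-TZVP//B3LYP-D3(BJ)/def2-SVP in the gas phase, in enthalpy, between the reactant and the product, each at its lowest located minimum.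

The geometry of the transfer is the next question. Two reference lengths frame it: H6-C6 measuring 1.10 Å at the reactant end of the path and H6-N3 measuring 1.01 Å at the product end of the path. The carbon side of the transfer shows H6-C6 measuring 1.41 Å at the transition state. The forecast of 1.40 Å for H6-C6 was 0.01 Å too short, which counts as a hit. The nitrogen side shows H6-N3 measuring 1.33 Å. The forecast of 1.35 Å for H6-N3 was 0.02 Å too long, which counts as a hit.

Lengths alone leave the electronic side of the step open. For that side, the bond orders are of Wiberg's kind, in the IAO basis and the charges are IAO charges, at B3LYP-D3(BJ)/def2-SVP. The migrating hydrogen is held by H6-C6 with a bond order of 0.44 at the transition state and H6-N3 with a bond order of 0.44. The chain between C6 and N3 shows C6-C9 with a bond order of 1.34 and C1-C7 with a bond order of 1.36. Beside them come C9-C1 with a bond order of 1.40 and C7-N3 with a bond order of 1.46.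

The charges of the three atoms in the transfer can be read in the same way. The migrating hydrogen has 0.16 e on H6 at the reactant end of the path beside 0.21 e on H6 at the transition state. The carbon it leaves has -0.40 e on C6 at the reactant end of the path beside -0.46 e on C6 at the transition state. The nitrogen it reaches has -0.27 e on N3 at the reactant end of the path beside -0.25 e on N3 at the transition state.

How far the two bonds to hydrogen have come is the last question. H6-C6 stands at 53% of its change in bond order, and H6-N3 stands at 49% of its change in bond order. The two forming and breaking bonds have made 51% of their change in bond order on average. H6-C6 and H6-N3 are about equally far along at the transition state. Along the path the bonds change in one stage. As to the place of the saddle point on the path, the blind forecast that the transition state would be central holds: this is a central transition state.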